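Look first at what sits at the reacting atoms in this drawing: `Fc1cc(F)cc([C:3]#[N+:2][N-:6][C:4](c2ccccc2)=[O:8])c1>>Fc1cc(F)cc(-[c:3]2[o:8][c:4](-c3ccccc3)[n:6][n:2]2)c1`. As drawn, from left to right, this step is a ring closure of an N-acyl nitrile imine to a 1,3,4-oxadiazole.

What do you find on C3, on the left? A phenyl ring with two fluorine atoms, both meta to C3, and a triple bond from C3 to N2. And at the other end of the molecule? C4 bears a plain phenyl ring and a double bond to O8: a benzoyl group, attached to N6. Where are the formal charges? N2 carries the plus and N6 the minus, on neighbouring atoms, and the molecule as a whole is neutral. The reactant, then, is the nitrile imine, an open chain of five atoms running from C3 to O8.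

What stands on the right? The oxadiazole, a five-membered ring of two carbons, two nitrogens and one oxygen, with the difluorophenyl ring and the phenyl ring as its two substituents. It carries no formal charges.

Which bond is new? C3-O8 forms, and it joins the two ends of the chain. O8, bonded to one carbon on the left, is bonded to two on the right. Which bond is gone? None: the drawing breaks no bond. What else differs? Write the ring with localised double bonds and you see three changes of order: the triple bond C3-N2 becomes a double bond, C4-O8 drops to a single bond, and N6-C4 rises to a double bond.

Each reaction energy is the difference between the reactant and the product, each at its lowest located minimum: what the product side has, less what the reactant side has; everything here is at B3LYP-D3(BJ)/def2-SVP in the gas phase, the geometries and harmonic frequencies too; throughout this class one molecule becomes another. The electronic reaction energy of this step, -33.3 kcal/mol, becomes -31.8 kcal/mol with zero-point energy: the correction amounts to +1.5 kcal/mol. The correction is a change in zero-point energy, the energy that every vibration keeps even at absolute zero: as many molecules leave as entered, and what changes is how stiff the vibrations are. For the 14,077 computed steps of whatever class in which one molecule becomes another, the largest with 26 non-hydrogen atoms, the middle one of the corrections is 0.0 kcal/mol; four in five stay between -0.9 kcal/mol and +1.8 kcal/mol; without a class to go by, the estimate is the electronic reaction energy itself, give or take 1.8 kcal/mol. Narrowed to this class (134 counted steps) the median correction is +1.6 kcal/mol and four in five fall between +1.5 kcal/mol and +1.9 kcal/mol; this step's own correction lies at the lower end of that range. To estimate the reaction energy with zero-point energy of a further step of this class, add 1.6 kcal/mol to its electronic reaction energy and allow 0.3 kcal/mol, that range's farthest reach from its median; both margins are on the correction between the two kinds of energy, neither on the level's own error. On this step the coarser rule adds nothing: -33.3 kcal/mol against -31.8 kcal/mol computed, 1.5 kcal/mol apart, inside the coarser rule's margin of 1.8 kcal/mol. By the class's median, -33.3 kcal/mol plus 1.6 kcal/mol, the estimate for this step is -31.7 kcal/mol: a gap of 0.1 kcal/mol to the computed -31.8 kcal/mol, inside the class's margin of 0.3 kcal/mol; of the two the class's rule lands nearer. B3LYP-D3(BJ)/def2-SVP puts this step's electronic reaction energy too high: on the same geometries ωB97M-V/def2-TZVP gives -42.4 kcal/mol.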